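`Clc1c[n:2][c:5]([N:8]=[N+:3]=[N-:4])s1`

Start from the drawing. C5 sits in a five-membered ring between the ring nitrogen N2 and the ring sulfur, and it carries the azide group through N8. N3 is the central azide nitrogen and N4 the terminal one. The chlorine stands on the other ring carbon bonded to sulfur.

The reaction as drawn: `Clc1c[n:2][c:5]([N:8]=[N+:3]=[N-:4])s1>>Clc1c[n:2]2[n:4][n:3][n:8][c:5]2s1`.

As drawn, from left to right, this step is an azide-tetrazole ring closure.

The new bond is N2-N4, and it forms as the terminal azide nitrogen reaches the ring nitrogen. The product has two fused five-membered rings.

What would one expect for the barrier? The forecaster reasoned that the azide must point toward N2 before closing. It expected the lowest minimum to have the azide pointing the other way and expected a rotational cost inside the barrier counted from there. The forecaster reasoned that the chlorine would pull electron density out of the ring and make N2 a weaker nucleophile. It also expected the lone pairs on N2 and N4 to repel each other until the new bond was well along. The forecaster concluded that the electron-poor ring should push the barrier up.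

And the energy of the closure? The forecaster reasoned that the new tetrazole ring would be a gain. It expected that gain to be set against the lost stabilisation of the azide and the lost ring lone pair. It also expected the chlorine to destabilise the polar fused product, with no solvent in the gas phase to help it. The forecaster concluded that the azide should stay slightly favoured and that the closure should be uphill.

Convention for these notes: energies are given in electronic energy at ωB97M-V/def2-TZVP//B3LYP-D3(BJ)/def2-SVP in the gas phase, unless something else is named, and a barrier is counted from the reactant at its lowest located minimum.

The calculation gives a barrier of 22.0 kcal/mol in electronic energy above the reactant at its lowest located minimum at ωB97M-V/def2-TZVP//B3LYP-D3(BJ)/def2-SVP in the gas phase.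

The blind forecast of 27.0 kcal/mol for the barrier in electronic energy above the reactant at its lowest located minimum at ωB97M-V/def2-TZVP//B3LYP-D3(BJ)/def2-SVP in the gas phase came out 5.0 kcal/mol too high.

The minimum at the reactant end of the path is a second starting point, with a barrier of 22.0 kcal/mol in electronic energy above the minimum at the reactant end of the path at ωB97M-V/def2-TZVP//B3LYP-D3(BJ)/def2-SVP in the gas phase.

On to the level of theory, where the barrier in electronic energy above the reactant at its lowest located minimum in the gas phase, always with the saddle point and the minima on both sides as optimised at B3LYP-D3(BJ)/def2-SVP, comes to 24.2 kcal/mol at B3LYP-D3(BJ)/def2-SVP, 20.9 kcal/mol at B3LYP-D3(BJ)/6-31G(d), 25.2 kcal/mol at M06-2X/6-311+G(d,p), 24.4 kcal/mol at PBE0-D3(BJ)/def2-SVP and 22.0 kcal/mol at ωB97M-V/def2-TZVP.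

Set against the geometry's own level, in electronic energy in the gas phase, the change from B3LYP-D3(BJ)/def2-SVP to B3LYP-D3(BJ)/6-31G(d)//B3LYP-D3(BJ)/def2-SVP lowers the barrier, counted from the reactant at its lowest located minimum, by 3.3 kcal/mol.

Likewise, in electronic energy in the gas phase, the change from B3LYP-D3(BJ)/def2-SVP to M06-2X/6-311+G(d,p)//B3LYP-D3(BJ)/def2-SVP moves the barrier, counted from the reactant at its lowest located minimum, by 1.0 kcal/mol, which counts as about the same.

The third comparison: in electronic energy in the gas phase, the change from B3LYP-D3(BJ)/def2-SVP to PBE0-D3(BJ)/def2-SVP//B3LYP-D3(BJ)/def2-SVP moves the barrier, counted from the reactant at its lowest located minimum, by 0.2 kcal/mol, which counts as about the same.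

Solvent comes last, and going from the gas phase to a conductor-like polarizable continuum model of toluene at B3LYP-D3(BJ)/def2-SVP, in electronic energy, moves the barrier, counted from the reactant at its lowest located minimum, by 0.4 kcal/mol, which counts as about the same.

Going from the gas phase to a conductor-like polarizable continuum model of acetonitrile at B3LYP-D3(BJ)/def2-SVP, in electronic energy, moves the barrier, counted from the reactant at its lowest located minimum, by 0.9 kcal/mol, which counts as about the same.

Going from the gas phase to the SMD (solvation model based on density) continuum model of acetonitrile at B3LYP-D3(BJ)/def2-SVP, in electronic energy, lowers the barrier, counted from the reactant at its lowest located minimum, by 1.4 kcal/mol.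

The step ends with a 0.1 kcal/mol reaction energy in electronic energy between the minima at the two ends of the path at ωB97M-V/def2-TZVP//B3LYP-D3(BJ)/def2-SVP in the gas phase.

The closure also shows a 0.1 kcal/mol reaction energy in electronic energy between the separate, relaxed molecules of the two sides at ωB97M-V/def2-TZVP//B3LYP-D3(BJ)/def2-SVP in the gas phase.

The calculation also has a 7.2 kcal/mol reaction energy in electronic energy between the minima at the two ends of the path at B3LYP-D3(BJ)/def2-SVP in the gas phase.

The blind forecast of 3.0 kcal/mol for the reaction energy in electronic energy between the separate, relaxed molecules of the two sides at ωB97M-V/def2-TZVP//B3LYP-D3(BJ)/def2-SVP in the gas phase came out 2.9 kcal/mol too high.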